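`C1CC1[C:8]([CH:1]=[CH2:6])=[O:9].C1C[CH:2]=[CH:5]1>>C1CC1[C:8]1=[CH:1][CH2:6][C@H:5]2CC[C@H:2]2[O:9]1`

`C=C[C:8]([CH:1]=[CH2:6])=[O:9].C1C[CH:2]=[CH:5]1>>C=C[C:8]1=[CH:1][CH2:6][C@H:5]2CC[C@H:2]2[O:9]1`

The pair shown is made of two reactions of a single class: each time, from left to right as drawn, a hetero-Diels-Alder reaction of a heterodiene with an alkene.

The cyclopropyl member and the vinyl member share one partner on the left-hand side: cyclobutene, with its ring double bond between C2 and C5. Beside it stands a ketone whose carbonyl carbon C8 carries the oxygen O9 and a vinyl arm, in which C1 is double-bonded to the end carbon C6. The right-hand side of each reaction is one molecule: a six-membered ring of O9, C2, C5, C6, C1 and C8, fused to the four-membered ring through C2 and C5. Two bonds are new on that side: C6-C5 forms between the end carbon of the arm and one ring carbon, and O9-C2 forms between the oxygen and the other ring carbon. Three double bonds of the left-hand side are gone: C8-O9, C6-C1 and C5-C2 each drop to a single bond. C1-C8 rises to a double bond. The one group that is changed stands on C8: a cyclopropyl group in the cyclopropyl member, a vinyl group in the vinyl member. On both sides of each reaction it sits directly on C8, an atom whose bonds change.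

One definition serves both members: right-hand side less left-hand side, taken between the separate, relaxed molecules of the two sides; lower means further towards the negative; at 1.0 kcal/mol or less apart, two reaction energies are too close to call; the same structures, optimised at B3LYP-D3(BJ)/def2-SVP, are used for both kinds of energy, and the harmonic frequencies come from that level; only the kind of energy changes; level and medium stay B3LYP-D3(BJ)/def2-SVP and the gas phase; in the free energies the temperature is 298.15 K and each molecule is an ideal gas at 1 atm; a product that is one molecule has less free motion than the two reactants had, and only the free energy counts that loss of entropy.

Taken in electronic energy, the reaction energy is -34.6 kcal/mol in the cyclopropyl member's case and -38.9 kcal/mol in the vinyl member's: a difference of 4.3 kcal/mol, and the vinyl member lies lower.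

In free energy the cyclopropyl member shows a reaction energy of -16.3 kcal/mol, the vinyl member one of -21.0 kcal/mol: a difference of 4.7 kcal/mol, and the vinyl member lies lower.

Run the vinyl member's reaction forwards and the cyclopropyl member's backwards, on paper: the energy of that exchange is the vinyl member's reaction energy less the cyclopropyl member's.

The shifts from electronic energy to free energy are +18.3 kcal/mol (the cyclopropyl member) and +17.9 kcal/mol (the vinyl member); the difference reads -4.3 kcal/mol in electronic energy and -4.7 kcal/mol in free energy and so changes by 0.4 kcal/mol.

Within the class (112 counted pairs from 141 reactions), signs aside, the median is 19.0 kcal/mol for a reaction energy's shift and 0.2 kcal/mol for a difference's change, and 0.4 kcal/mol bounds the change in eight pairs out of ten; a lower member is named in electronic energy in 76 pairs; in free energy that member stays lower in 69, gives way in none, and the call is too close in 7; this pair was itself counted for the class.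

In the case of one more pair from this class, the difference in electronic energy is kept as the estimate in free energy, with 0.4 kcal/mol either way covering eight cases out of ten; the lower member stays the lower in 69 of 76 pairs that can be ranked; single reaction energies are shifted at least twice as much, 19.0 kcal/mol against 0.2 kcal/mol in the median; whether the harmonic treatment is right in itself, these counts do not say.

In this pair the difference changes by 0.4 kcal/mol, within the rule's 0.4 kcal/mol; the vinyl member stays the lower member, in electronic energy and in free energy.

How often such an estimate holds was counted on some computed cases of the class; for further cases it may hold less often.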